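`FC(F)(F)[C:3]([CH:2]=[CH2:8])=[O:1].C1CO[CH:5]=[CH:7]C1>>FC(F)(F)[C:3]1=[CH:2][CH2:8][C@@H:5]2OCCC[C@@H:7]2[O:1]1`

`[CH2:8]=[CH:2][CH:3]=[O:1].C1CO[CH:5]=[CH:7]C1>>C1CO[C@H:5]2[CH2:8][CH:2]=[CH:3][O:1][C@H:7]2C1`

The two reactions drawn here belong to one class: read from left to right, each is a hetero-Diels-Alder reaction of a heterodiene with an alkene.

Same in both: the alkene partner is dihydropyran, a ring of six atoms with one oxygen, and C5 of its double bond C5-C7 is bonded to the ring oxygen. Same too: the heterodiene is a chain of four atoms, O1, C3, C2 and C8, with C3-O1 and C8-C2 drawn double and C8 a methylene end. In both members C8-C5 forms and O1-C7 forms. C3-O1, C8-C2 and C5-C7 each drop to a single bond, and C2-C3 rises to a double bond. No bond breaks outright.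

The one change is the group on C2: a trifluoroacetyl group in the trifluoroacetyl member, a formyl group in the formyl member. C3 and O1 belong to that group, and they are part of the reacting chain. What differs sits on C3: a trifluoromethyl group in the trifluoroacetyl member, a hydrogen in the formyl member. C3 takes part in neither new bond, and it is bonded to O1, which does.

Each product has two rings: the new ring of six atoms, O1, C3, C2, C8, C5 and C7, shares C5-C7 with the old dihydropyran ring, now saturated. The new ring holds the double bond C2-C3, and C3 keeps its trifluoromethyl group or hydrogen.

At 1.0 kcal/mol or less a gap counts as too close to call; electronic energy and the level B3LYP-D3(BJ)/def2-SVP apply to every barrier here; the energies in both media rest on the geometries optimised in the gas phase; either member's barrier starts from the separated molecules.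

For the trifluoroacetyl member the barrier in the gas phase is 15.5 kcal/mol, for the formyl member it is 23.0 kcal/mol; the trifluoroacetyl member's is the lower by 7.5 kcal/mol.

The trifluoroacetyl member's barrier stands at 15.7 kcal/mol and the formyl member's at 24.2 kcal/mol in a conductor-like polarizable continuum model of acetonitrile: the two lie 8.5 kcal/mol apart, and the trifluoroacetyl member has the lower barrier.

From the gas phase to the conductor-like model of acetonitrile the trifluoroacetyl member's barrier moves by +0.2 kcal/mol and the formyl member's by +1.2 kcal/mol; taken as the formyl member's barrier less the trifluoroacetyl member's, the gap is +7.5 kcal/mol in the gas phase and +8.5 kcal/mol in the conductor-like model of acetonitrile, a move of 1.0 kcal/mol.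

Over 110 counted pairs, made of 138 reactions of this class, a single barrier moves by a median of 1.0 kcal/mol, the gap of a pair by a median of 0.5 kcal/mol, signs left aside; eight of ten gaps stay within 1.3 kcal/mol; among the 65 pairs with a called gap in the gas phase the order is the same in the conductor-like model of acetonitrile for 63, the other way round for none and too close to call for 2; this pair is one of those counted.

For a further pair of this class, take the gap in the gas phase as the estimate of the gap in the conductor-like model of acetonitrile, usually to within 1.3 kcal/mol; the barriers themselves move at least twice as far: 1.0 kcal/mol in the median against 0.5 kcal/mol; none of these numbers says how accurate the continuum model is.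

This pair's own move of the gap, 1.0 kcal/mol, lies within the 1.3 kcal/mol that covers eight cases of ten; the order of the two holds, with the trifluoroacetyl member the lower in the gas phase as in the conductor-like model of acetonitrile.

How often such an estimate holds was counted on some computed cases of the class; for further cases it may hold less often.

B3LYP-D3(BJ)/def2-SVP puts the gas-phase barriers too low: on the same geometries ωB97M-V/def2-TZVP gives 23.6 kcal/mol for the trifluoroacetyl member and 30.3 kcal/mol for the formyl member.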